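`O=[S@@:3]1[O:6][CH2:7][CH:1]=[CH:8][C@@H:4]1c1c(F)c(F)c(F)c(F)c1F`

Let us start at the board with the two bonds that have to break, C4-S3 and C7-O6, and write the whole step beneath them: `O=[S@@:3]1[O:6][CH2:7][CH:1]=[CH:8][C@@H:4]1c1c(F)c(F)c(F)c(F)c1F>>O=[S:3]=[O:6].Fc1c(F)c(F)c(/[CH:4]=[CH:8]/[CH:1]=[CH2:7])c(F)c1F`. As drawn, from left to right, this step is a retro-hetero-Diels-Alder loss of sulfur dioxide from a sultine to a diene.

Now we read the left-hand structure slowly. It is a six-membered ring, and we walk around it from sulfur: S3, O6, C7, C1, C8, C4, and back to S3. S3 carries a second oxygen outside the ring, doubly bonded, and that oxygen stays on sulfur throughout. O6 is the ring oxygen, joined to S3 and to the methylene carbon C7. C1 and C8 share the ring's double bond. C4 bears the pentafluorophenyl ring, and it is bonded to S3 on one side and to C8 on the other.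

On the right-hand side we find two molecules. One is sulfur dioxide, which holds S3, O6 and the oxygen that was already doubly bonded. The other is an open chain of four carbons, C4, C8, C1 and C7, with the aryl ring still on C4. Reading across the arrow, C4-C8 rises to a double bond, C1-C7 rises to a double bond, C8-C1 drops to a single bond, and O6-S3 rises to a double bond. In the calculation, the reacting atoms at the transition state form a ring of six atoms, and the shape is endo.

Before we walk along the path, we fix our terms: energies are given in electronic energy at B3LYP-D3(BJ)/def2-SVP in the gas phase, unless something else is named, and a barrier is counted from the minimum at the reactant end of the path. For the bonds, the bond orders are of Wiberg's kind, in the IAO basis and the charges are IAO charges. Along the path the bonds change in one stage.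

We put our finger on C4-S3 and C7-O6: at 26% of the stretch of the path in which the bonds change the electronic energy at B3LYP-D3(BJ)/def2-SVP in the gas phase is 5.8 kcal/mol above the minimum at the reactant end of the path, with C4-S3 at 2.02 Å (bond order 0.67), C7-O6 at 1.46 Å (0.90).

Where does the transition state lie? The transition state comes at 63% of the stretch of the path in which the bonds change, and judged by how far the bond changes have come, the transition state is central.

How high does the saddle point stand? The climb comes out as a barrier of 17.3 kcal/mol in electronic energy above the minimum at the reactant end of the path at B3LYP-D3(BJ)/def2-SVP in the gas phase. Beside it stands a barrier of 23.8 kcal/mol in electronic energy above the minimum at the reactant end of the path at ωB97M-V/def2-TZVP//B3LYP-D3(BJ)/def2-SVP in the gas phase.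

What do C4-S3 and C7-O6 look like at that saddle point? At 63% of the stretch of the path in which the bonds change the electronic energy at B3LYP-D3(BJ)/def2-SVP in the gas phase is 17.3 kcal/mol above the minimum at the reactant end of the path, with C4-S3 at 2.42 Å (bond order 0.32), C7-O6 at 1.85 Å (0.49).

The point at 63% of that stretch is not the path's end: its energy stands 12.6 kcal/mol above the minimum at the product end of the path. The step carries a reaction energy of 4.7 kcal/mol in electronic energy between the minima at the two ends of the path at B3LYP-D3(BJ)/def2-SVP in the gas phase.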